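`CC(=O)[N:4]=[S@@:2](C1CC1)[CH2:8][C:9](C)=[CH2:6]`

The question: which bonds change in this step, whether the step goes with its class, and what margin to keep on a further step of that class. Sulfur S2 bears three groups: the nitrogen N4, which carries an acetyl group; a cyclopropyl ring; and the methylene carbon C8, which is joined to C9, and C9 carries a methyl group and is double-bonded to the methylene end C6: `CC(=O)[N:4]=[S@@:2](C1CC1)[CH2:8][C:9](C)=[CH2:6]`. On the right stands `CC(=O)[N:4]([CH2:6][C:9](C)=[CH2:8])[S:2]C1CC1`. The step drawn here, read from left to right, is a [2,3] rearrangement of an allyl sulfilimine to an N-allyl sulfenamide. In the product, N4 has three partners: the acetyl group, S2 and the methylene carbon C6. S2 holds the cyclopropyl ring and N4 alone. The new bond is C6-N4, which forms between the nitrogen and the former alkene end. C8-S2 breaks, and sulfur is gone from C8. C9-C8 rises to a double bond, and C8 is the new methylene end of the alkene. C6-C9 drops to a single bond. The sulfur-nitrogen link is drawn double on the left and single on the right. S2 carries a stereo mark on the left and none on the right.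

One set of geometries, optimised at B3LYP-D3(BJ)/def2-SVP, serves both levels; reaction energies are differences between the reactant and the product, each at its lowest located minimum; the energies are electronic, in the gas phase. This step's reaction energy reads -29.0 kcal/mol at B3LYP-D3(BJ)/def2-SVP and -20.8 kcal/mol at B3LYP-D3(BJ)/def2-TZVP; the shift is +8.2 kcal/mol. Over 70 counted steps of this class, the median shift is +8.7 kcal/mol, with eight of ten between +7.9 kcal/mol and +9.6 kcal/mol; this step, one of those counted, lies inside that span. Given a further step of the class, the reaction energy at B3LYP-D3(BJ)/def2-TZVP is estimated as the one at B3LYP-D3(BJ)/def2-SVP plus 8.7 kcal/mol, with a margin of 0.9 kcal/mol (how far that span reaches from its median); what the margin covers is the shift's spread among the counted steps, not the error of either level. Worked on this step, -29.0 kcal/mol plus 8.7 kcal/mol makes -20.3 kcal/mol; the calculation at B3LYP-D3(BJ)/def2-TZVP has -20.8 kcal/mol, a gap of 0.5 kcal/mol, inside the margin; the rule aside, 8.2 kcal/mol separates the value at B3LYP-D3(BJ)/def2-SVP from the value at B3LYP-D3(BJ)/def2-TZVP.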